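`F[C:1]([CH:8]=[CH2:3])=[CH2:2].CN(C)/[CH:4]=[CH:5]/C=O`

I start with the bonds. C3-C4 forms. C2-C5 forms. These are the two new bonds between `F[C:1]([CH:8]=[CH2:3])=[CH2:2]` and `CN(C)/[CH:4]=[CH:5]/C=O`. Inside the diene, C3-C8 drops to a single bond and C1-C2 drops to a single bond, while C8-C1 rises to a double bond. In the other molecule C4-C5 drops to a single bond. I read off the groups. C1 carries the fluorine. C4 carries the dimethylamino group. C5 carries the aldehyde group. The product is `CN(C)[C@H:4]1[CH2:3][CH:8]=[C:1](F)[CH2:2][C@@H:5]1C=O`, a ring of six atoms as drawn.

Now the saddle point. The reacting atoms form a ring of six atoms there, the diene is s-cis, and the approach is endo. The geometries, the saddle point's and those of the minima on both sides, were optimised at B3LYP-D3(BJ)/def2-SVP. All further levels are single points on these geometries.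

What do I want to know? How high is the barrier at the level of the geometries? What does each further level give for it? How much of it is the dispersion term?

I fix the convention: barriers are counted from the separated molecules; unless something else is named they are given in electronic energy, in the gas phase, at B3LYP-D3(BJ)/def2-SVP.

Now the barriers: on the geometries optimised at B3LYP-D3(BJ)/def2-SVP, the saddle point's and those of the minima on both sides, the barrier in electronic energy above the separated molecules in the gas phase comes to 22.8 kcal/mol at B3LYP-D3(BJ)/def2-SVP, 34.5 kcal/mol at B3LYP/def2-SVP, 22.0 kcal/mol at B3LYP-D3(BJ)/6-31G(d), 27.7 kcal/mol at M06-2X/def2-TZVP, 28.5 kcal/mol at ωB97M-V/def2-TZVP and 26.4 kcal/mol at ωB97X-D/def2-SVP.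

Next the reaction energies. At the level of the geometries I find a reaction energy of -28.0 kcal/mol in electronic energy between the separate, relaxed molecules of the two sides at B3LYP-D3(BJ)/def2-SVP in the gas phase. Leaving out the dispersion term brings a reaction energy of -18.4 kcal/mol in electronic energy between the separate, relaxed molecules of the two sides at B3LYP/def2-SVP//B3LYP-D3(BJ)/def2-SVP in the gas phase. With the other basis set I get a reaction energy of -29.1 kcal/mol in electronic energy between the separate, relaxed molecules of the two sides at B3LYP-D3(BJ)/6-31G(d)//B3LYP-D3(BJ)/def2-SVP in the gas phase. Then comes a reaction energy of -29.8 kcal/mol in electronic energy between the separate, relaxed molecules of the two sides at M06-2X/def2-TZVP//B3LYP-D3(BJ)/def2-SVP in the gas phase.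

Now the shifts of the barrier. I begin with the dispersion term: at B3LYP-D3(BJ)/def2-SVP, in electronic energy, the D3(BJ) dispersion term lowers the barrier, counted from the separated molecules, by 11.7 kcal/mol. Then the second basis set: set against B3LYP-D3(BJ)/def2-SVP, B3LYP-D3(BJ)/6-31G(d)//B3LYP-D3(BJ)/def2-SVP moves the barrier, counted from the separated molecules, by 0.9 kcal/mol, which counts as about the same, both in electronic energy in the gas phase. Then I change level again: set against B3LYP-D3(BJ)/def2-SVP, M06-2X/def2-TZVP//B3LYP-D3(BJ)/def2-SVP raises the barrier, counted from the separated molecules, by 4.9 kcal/mol, both in electronic energy in the gas phase. I go on: set against B3LYP-D3(BJ)/def2-SVP, ωB97M-V/def2-TZVP//B3LYP-D3(BJ)/def2-SVP raises the barrier, counted from the separated molecules, by 5.7 kcal/mol, both in electronic energy in the gas phase. One level is left: set against B3LYP-D3(BJ)/def2-SVP, ωB97X-D/def2-SVP//B3LYP-D3(BJ)/def2-SVP raises the barrier, counted from the separated molecules, by 3.5 kcal/mol, both in electronic energy in the gas phase.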